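`[Cu:5]<-1([B:3]2OC(C(C)(C)O2)(C)C)(<-[C:4]2N(c3c(C)cccc3C)C=CN2c2c(cccc2C)C)<-[CH:2](C(=O)N2Cc3scnc3CC2)=[CH2:1]1`

The organic partner is an acrylamide, held side-on on Cu5 through its C1-C2 alkene, with the amide nitrogen set in a six-membered ring fused to a thiazole. The step runs from this copper acrylamide complex to a copper alkyl:

`[Cu:5]<-1([B:3]2OC(C(C)(C)O2)(C)C)(<-[C:4]2N(c3c(C)cccc3C)C=CN2c2c(cccc2C)C)<-[CH:2](C(=O)N2Cc3scnc3CC2)=[CH2:1]1>>[Cu:5]([C@H:2]([CH2:1][B:3]1OC(C(C)(O1)C)(C)C)C(N1CCc2c(scn2)C1)=O)<-[C:4]1N(c2c(cccc2C)C)C=CN1c1c(C)cccc1C`

The step is an insertion of an alkene into a copper-boron bond that leaves copper on the inner carbon. Also on Cu5 at the start sits B3, which carries a five-membered pinacol ring. The ligands of Cu5 at the start include a dixylyl imidazolylidene carbene. Which alkene carbon receives B3? As drawn, C1-B3 forms, and Cu5-B3 and Cu5-C1 break. In the drawn product, Cu5 holds C2, the carbon bearing the amide carbonyl, and C4 remains on Cu5. The drawing fixed the direction of addition, the calculation did not find it, and the direction that puts Cu5 on C1 is not told here. No other reactive group of the molecule was tried. All three points were calculated as singlets. How far have the bonds around Cu5 moved at the saddle point, and what does the passage cost?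

A neural network potential named OrbMol v2 gave both energies and geometries; OrbMol v2 imitates ωB97M-V/def2-TZVPD, and a small network trained at this level on similar steps corrected energies and geometries alike. Take the bonds from Cu5 to the migrating boron and to the alkene end first. At the start Cu5-B3 is 2.02 Å, at the transition state 2.03 Å. Cu5-C1 is 1.95 Å at the saddle point, against 1.98 Å at the start and 2.88 Å at the end. The alkene itself comes next. C2-C1 is 1.41 Å at the start, 1.47 Å at the saddle point and 1.54 Å at the end. The other contacts on Cu5 complete the picture. At the transition state Cu5-C2 reads 2.04 Å; it is 2.07 Å at the start and 1.97 Å at the end. Cu5-C4 is 1.91 Å at the saddle, against 1.95 Å at the start and 1.92 Å at the end. C1-B3 is 1.56 Å at the end. The saddle-point length of C1-B3 is left out, as the method fixes it less well.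

The energies follow from here. The zero is the starting minimum, with gas-phase electronic energy. The path crosses a saddle point 2.2 kcal/mol above the start. The path started from one starting conformer. The step ends 28.1 kcal/mol below its start, which leaves a barrier that comes to 30.3 kcal/mol for the way back. One barrier of the step, forward or back, lies near the error of the method. The electronic energies hold no zero-point energy.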